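How high is the saddle point of this step, and what do its four forming and breaking bonds look like when the system stands there?

The step as drawn: `CC(C)(C)c1c[c:8](=[O:2])[nH:7]cn1.[OH2:9]>>CC(C)(C)c1c[c:8]([OH:2])[n:7]cn1.[OH2:9]`. The step drawn here, read from left to right, is a tautomerisation by a 1,3-proton shift over one relay molecule. Partner A is `CC(C)(C)c1c[c:8](=[O:2])[nH:7]cn1`, which bears O2, H7, N7 and C8, and partner B is `[OH2:9]`, which bears H9 and O9.

The ring is six-membered and holds two nitrogens. A tert-butyl group stands on the ring carbon next but one to C8. C8 is bonded to both N7 and O2, so the two sites that trade hydrogens are one atom apart. Reading the two sides against each other: H7 leaves N7 for O9, and H9 leaves O9 for O2. So H7-O9 and O2-H9 form, H7-N7 and O9-H9 break, and C8-O2 drops to a single bond. The water oxygen O9 takes up one hydrogen and gives up another.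

Does all this happen in a single stage? The path runs in one stage, and the saddle point has a single imaginary frequency of 1410i cm-1. How long are the four bonds there? The optimised structure has lengths of 1.16 Å for H7-O9 and 1.30 Å for O2-H9 and 1.37 Å for H7-N7 and 1.16 Å for O9-H9 at the transition state.

A note for later me: by bond order is meant the Wiberg bond order in the IAO basis, by charge the IAO charge, at B3LYP-D3(BJ)/ma-def2-SVP (with p functions on hydrogen). What about H9, on its way from the water to O2? Along the path O2-H9 and O9-H9 change together.

Of the two forming bonds, which has come further? H7-O9 is further along than O2-H9 at the transition state. H7-O9 has covered 60% of the way to its product bond order at the transition state, while O2-H9 has covered 43% of the way to its product bond order. And of the two breaking bonds? At the transition state, O9-H9 is less advanced than H7-N7. Where does that place the saddle point between the two ends? On average the four forming and breaking bonds stand at 51% of their change in bond order at the transition state. This is a central transition state.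

Which partner gives electrons? Partner B has given up 0.08 e of charge at the transition state, and partner A has taken up 0.08 e of charge at the transition state.

Now the height. The setting, unless another is named: electronic energy, ωB97M-V/def2-TZVP//B3LYP-D3(BJ)/ma-def2-SVP (with p functions on hydrogen), a conductor-like polarizable continuum model of water; a barrier is measured from the complex of the two partners; the geometries were optimised in that medium too. The calculation gives a barrier of 17.1 kcal/mol above the complex of the two partners, in electronic energy at ωB97M-V/def2-TZVP//B3LYP-D3(BJ)/ma-def2-SVP (with p functions on hydrogen) in a conductor-like polarizable continuum model of water.

What does it cost to bend each partner into shape, and what comes back from their contact? The 37.8 kcal/mol of electronic energy to distort partner A, the 14.9 kcal/mol of electronic energy to distort partner B and the electronic interaction energy of -42.1 kcal/mol between them add up to the barrier of 10.6 kcal/mol in electronic energy above the separated molecules at B3LYP-D3(BJ)/ma-def2-SVP (with p functions on hydrogen) in a conductor-like polarizable continuum model of water.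

And where does the step end? It closes with a reaction energy of 4.0 kcal/mol between the minima at the two ends of the path, in electronic energy at ωB97M-V/def2-TZVP//B3LYP-D3(BJ)/ma-def2-SVP (with p functions on hydrogen) in a conductor-like polarizable continuum model of water.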